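How does this step go, bond by bond: `C/[N+:2]([CH2-:7])=[CH:6]/C#N.CS(=O)(=O)/[N:8]=[CH:9]/C>>CS(=O)(=O)[N:8]1[C@H:6](C#N)[N:2](C)[CH2:7][C@H:9]1C`?

Let us start with the bonds. Two have to be made: C6-N8 and C7-C9. None has to break outright, but the double bonds N2-C6 and N8-C9 each drop to a single bond. To place those atoms, read the left side of the arrow slowly. In the ylide, N2 carries the formal positive charge and a methyl group, C7 is the methylene end with the formal negative charge, and C6 carries the cyano group. In the imine, N8 bears the methylsulfonyl group and C9 bears a methyl group. On the right side, C7 is bonded to C9 and C6 is bonded to N8, so a ring closes through N2.

The step drawn here, read from left to right, is a 1,3-dipolar cycloaddition of an azomethine ylide to an imine.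

The product, `C[C@@H]1CN(C)[C@@H](C#N)N1S(C)(=O)=O`, carries a five-membered ring with three carbons and two nitrogens in it. That much comes from the drawing alone. What the drawing cannot tell us is where the energy peaks, how high that peak stands, and in what sequence the two new bonds appear. For those we need the calculation, and two conventions come with it.

Read the numbers like this: unless the sentence names something else, read every energy as electronic energy at B3LYP-D3(BJ)/def2-SVP in the gas phase and every barrier as measured from the complex of the two partners. One more convention: bond orders are Wiberg bond orders in the IAO basis.

Now watch the atom pairs C6-N8 and C7-C9 along the path: the point at 26% of the stretch of the path in which the bonds change has an electronic energy at B3LYP-D3(BJ)/def2-SVP in the gas phase of 10.7 kcal/mol above the complex of the two partners, with 2.88 Å for C6-N8 (bond order 0.09), 2.29 Å for C7-C9 (0.27).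

Where does the transition state lie? The transition state comes at 35% of the stretch of the path in which the bonds change.

How high does it stand? The calculation finds a barrier that comes to 11.5 kcal/mol above the complex of the two partners, in electronic energy at B3LYP-D3(BJ)/def2-SVP in the gas phase. Beside it stands a barrier that comes to 12.6 kcal/mol above the complex of the two partners, in electronic energy at ωB97M-V/def2-TZVP//B3LYP-D3(BJ)/def2-SVP in the gas phase.

How far have the bonds come at that transition state? Judged by how far the bond changes have come at the transition state, 30% on average (under 40% early, over 60% late), the transition state is early; the per cent of the stretch says where it lies on the way, which is another measure. Its shape is exo: the methylsulfonyl group on N8, the partner imine's nitrogen, points away from the dipole's middle atom, N2.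

Do C7-C9 and C6-N8 change together, or one after the other? Along the path C7-C9 changes before C6-N8. For the two bonds in turn, C7-C9 reaches half of its change at 37% of the stretch of the path in which the bonds change, and C6-N8 reaches half of its change at 76% of that stretch. The path runs in one stage.

Then look again at C6-N8 and C7-C9: the point at 98% of the stretch of the path in which the bonds change has an electronic energy at B3LYP-D3(BJ)/def2-SVP in the gas phase of 16.6 kcal/mol below the complex of the two partners, with 1.66 Å for C6-N8 (bond order 0.83), 1.57 Å for C7-C9 (0.96). The path goes on beyond the point at 98% of that stretch: the energy there is still 12.8 kcal/mol above the minimum at the product end of the path. The step comes out with a reaction energy that comes to -29.4 kcal/mol between the minima at the two ends of the path, in electronic energy at B3LYP-D3(BJ)/def2-SVP in the gas phase.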